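`c1ccc([C:2]2=[CH:6][C:1](=[O:3])[C:9](=[O:7])[N:4]2c2cccnc2)cc1`

A: Start with the ring. It is five-membered. Going round it we meet N4, C2, C6, C1 and C9, and C9 is bonded back to N4. C2 carries a phenyl ring and N4 carries a pyridine ring, so these two rings sit on neighbouring atoms. C1 and C9 are adjacent carbonyl carbons, with O3 on C1 and O7 on C9. C6 carries the one hydrogen on the ring.

B: And the step as drawn?

A: It runs `c1ccc([C:2]2=[CH:6][C:1](=[O:3])[C:9](=[O:7])[N:4]2c2cccnc2)cc1>>c1ccc(/[C:2]([CH:6]=[C:1]=[O:3])=[N:4]\c2cccnc2)cc1.[C-:9]#[O+:7]`. The step drawn here, read from left to right, is a loss of carbon monoxide from a pyrrole-2,3-dione to an imidoylketene.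

B: Which bonds break?

A: N4-C9 and C9-C1 break. C9 leaves with O7 as carbon monoxide, and the ring opens.

B: What about the atoms left in the chain?

A: C6-C2 drops to a single bond, N4-C2 rises to a double bond, and C1-C6 rises to a double bond, while in the departing carbon monoxide C9-O7 rises to a triple bond. O3 stays on C1, the phenyl ring stays on C2 and the pyridine ring stays on N4.

B: So C9 is the atom to watch, with its two bonds to N4 and C1. Let us fix the terms.

A: For those bonds, the bond orders are of Wiberg's kind, in the IAO basis. Unless something else is named, an energy here is an electronic energy at B3LYP-D3(BJ)/def2-SVP in the gas phase, and a barrier is counted from the minimum at the reactant end of the path.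

B: How do N4-C9 and C9-C1 stand on the climb?

A: Look at the two bonds at C9: at 50% of the stretch of the path in which the bonds change the electronic energy at B3LYP-D3(BJ)/def2-SVP in the gas phase is 40.3 kcal/mol above the minimum at the reactant end of the path, with N4-C9 at 2.06 Å (bond order 0.34), C9-C1 at 2.16 Å (0.32).

B: Where does the transition state lie?

A: The transition state lies at 55% of the stretch of the path in which the bonds change.

B: How high is it?

A: The climb comes out as a barrier of 40.5 kcal/mol in electronic energy above the minimum at the reactant end of the path at B3LYP-D3(BJ)/def2-SVP in the gas phase. Beside it stands a barrier of 39.8 kcal/mol in electronic energy above the minimum at the reactant end of the path at ωB97M-V/def2-TZVP//B3LYP-D3(BJ)/def2-SVP in the gas phase.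

B: How far have the bond changes come at that transition state?

A: Judged by how far the bond changes have come at the transition state, 73% on average (under 40% early, over 60% late), the transition state is late; the per cent of the stretch says where it lies on the way, which is another measure. The path has a single stage.

B: What do N4-C9 and C9-C1 show past the transition state?

A: Back at C9, at 76% of the stretch of the path in which the bonds change the electronic energy at B3LYP-D3(BJ)/def2-SVP in the gas phase is 39.0 kcal/mol above the minimum at the reactant end of the path, with N4-C9 at 2.32 Å (bond order 0.17), C9-C1 at 2.52 Å (0.10). The point at 76% of that stretch is not the path's end: its energy stands 6.5 kcal/mol above the minimum at the product end of the path. The step shows a reaction energy of 32.5 kcal/mol in electronic energy between the minima at the two ends of the path at B3LYP-D3(BJ)/def2-SVP in the gas phase. With the geometries unchanged, a better level, ωB97M-V/def2-TZVP, gives this step a reaction energy of +24.3 kcal/mol.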